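Swap the group on sulfur six ways: how high does the barrier of one and the same reaction stand in each case, and what else changes from member to member alongside it?

Start with a drawing, and take the 4-(trifluoromethyl)phenyl member as your example: `[CH:2]#[CH:3].FC(F)(F)c1ccc([S:4][OH:5])cc1>>FC(F)(F)c1ccc([S@@:4]([CH:3]=[CH2:2])=[O:5])cc1`. What do you see on the left? You see ethyne, `[CH:2]#[CH:3]`, and a partner in which sulfur carries a phenyl ring on one side and an oxygen with its hydrogen on the other. On the right stands one molecule, `[CH2:2]=[CH:3][S@@:4](=[O:5])c1ccc(C(F)(F)F)cc1`. Which bonds have to change? Follow the labels. H5 starts on O5 and ends on C2: O5-H5 breaks and C2-H5 forms. C3 takes up a bond to sulfur: C3-S4 forms. Count them and you have two bonds formed and one broken, all in the same step. Each carbon of ethyne gains one new partner, one the hydrogen and the other the sulfur. C2-C3, drawn triple in ethyne, is drawn double in the product. The oxygen stays on sulfur throughout, and the product shows it double-bonded there. All of this is common to the six members, and you can read it off the structures with nothing else at hand.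

So what differs? Look at one place alone: the group on S4, the atom that takes up the new bond to carbon. Here are the six partners in turn: 4-(trifluoromethyl)phenyl, `[OH:5][S:4]c1ccc(C(F)(F)F)cc1`; tert-butyl, `CC(C)(C)[S:4][OH:5]`; 4-bromophenyl, `[OH:5][S:4]c1ccc(Br)cc1`; 4-methoxyphenyl, `COc1ccc([S:4][OH:5])cc1`; 4-(methoxycarbonyl)phenyl, `COC(=O)c1ccc([S:4][OH:5])cc1`; and methyl, `C[S:4][OH:5]`. How do you sort them? Ask which atom is bonded to S4. In the four phenyl members it is a ring carbon, and the part that varies stands across the ring from that carbon, with the ring between it and the reacting atoms. In the tert-butyl and methyl members it is a carbon with single bonds alone, and that carbon bears three methyl groups in the one case and three hydrogens in the other.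

Three questions stay open, and the drawing answers none of them. How high is the barrier in each member? How much energy separates the two sides of the equation? And how do the bonds stand at the transition state? For these you need the calculation.

One convention for everything that comes: unless the sentence names something else, read every energy as electronic energy at ωB97M-V/def2-TZVP on geometries from B3LYP-D3(BJ)/def2-SVP in the gas phase and every barrier as measured from the separated molecules. Begin with a phenyl member and an alkyl member side by side: the barrier in electronic energy above the separated molecules at ωB97M-V/def2-TZVP//B3LYP-D3(BJ)/def2-SVP in the gas phase for the 4-(trifluoromethyl)phenyl member, 13.9 kcal/mol, and that for the tert-butyl member, 13.9 kcal/mol, are about the same. Next comes a pair with a phenyl ring on S4 in both: the barrier in electronic energy above the separated molecules at ωB97M-V/def2-TZVP//B3LYP-D3(BJ)/def2-SVP in the gas phase for the 4-bromophenyl member, 13.5 kcal/mol, and that for the 4-methoxyphenyl member, 12.8 kcal/mol, are about the same. The remaining pair again sets a phenyl member beside an alkyl member: the barrier in electronic energy above the separated molecules at ωB97M-V/def2-TZVP//B3LYP-D3(BJ)/def2-SVP in the gas phase for the 4-(methoxycarbonyl)phenyl member, 13.9 kcal/mol, and that for the methyl member, 13.1 kcal/mol, are about the same. Put all six barriers on one scale and you find a range of 1.1 kcal/mol between the lowest and the highest value of the barrier in electronic energy above the separated molecules at ωB97M-V/def2-TZVP//B3LYP-D3(BJ)/def2-SVP in the gas phase in the series.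

Now, which other quantity changes from member to member? Take one at a time, and begin with the energy between the two sides of the drawing. In rising order of the reaction energy in electronic energy between the separate, relaxed molecules of the two sides at ωB97M-V/def2-TZVP//B3LYP-D3(BJ)/def2-SVP in the gas phase: the tert-butyl member, -32.5 kcal/mol, and the methyl member, -32.4 kcal/mol, and the 4-methoxyphenyl member, -31.8 kcal/mol, about the same; the 4-bromophenyl member, -30.5 kcal/mol, and the 4-(methoxycarbonyl)phenyl member, -29.8 kcal/mol, and the 4-(trifluoromethyl)phenyl member, -29.7 kcal/mol, about the same.

Next, go to the saddle point itself, and for that you need one more convention: bond orders are Wiberg bond orders in the IAO basis and charges are IAO charges, at B3LYP-D3(BJ)/def2-SVP. Where does each transition state stand on the path, and what do its three reacting bonds measure? Return to your example. The transition state of the 4-(trifluoromethyl)phenyl member is central, and its optimised structure has 1.44 Å for C2-H5 and 2.37 Å for C3-S4 and 1.17 Å for O5-H5 at the transition state of the 4-(trifluoromethyl)phenyl member. Of the two bonds at H5, which has come further? O5-H5 and C2-H5 are about equally far along at the transition state of the 4-(trifluoromethyl)phenyl member.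

Now turn to the tert-butyl member: the transition state of the tert-butyl member is early, and there you find 1.51 Å for C2-H5 and 2.36 Å for C3-S4 and 1.12 Å for O5-H5 at the transition state of the tert-butyl member. Ask the same question about H5 here, and the answer comes at once: at the transition state of the tert-butyl member, O5-H5 and C2-H5 are about equally far along.

What about the 4-bromophenyl member? The transition state of the 4-bromophenyl member is early, with 1.45 Å for C2-H5 and 2.37 Å for C3-S4 and 1.17 Å for O5-H5 at the transition state of the 4-bromophenyl member. Look at the 4-methoxyphenyl member in the same way: the transition state of the 4-methoxyphenyl member is early, and the structure shows 1.47 Å for C2-H5 and 2.36 Å for C3-S4 and 1.15 Å for O5-H5 at the transition state of the 4-methoxyphenyl member. Then take the ester-bearing ring of the 4-(methoxycarbonyl)phenyl member: the transition state of the 4-(methoxycarbonyl)phenyl member is central, and its geometry has 1.44 Å for C2-H5 and 2.37 Å for C3-S4 and 1.17 Å for O5-H5 at the transition state of the 4-(methoxycarbonyl)phenyl member. For the methyl member, the transition state of the methyl member is early, with 1.49 Å for C2-H5 and 2.35 Å for C3-S4 and 1.13 Å for O5-H5 at the transition state of the methyl member.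

One atom remains to visit: S4, the atom that carries the group we varied. What charge does it hold at the transition state, member by member? Keep the same sequence as before, and you meet S4 with a charge of 0.67 e at the transition state of the 4-(trifluoromethyl)phenyl member, S4 with a charge of 0.57 e at the transition state of the tert-butyl member and S4 with a charge of 0.66 e at the transition state of the 4-bromophenyl member. The remaining three members give S4 with a charge of 0.65 e at the transition state of the 4-methoxyphenyl member, S4 with a charge of 0.67 e at the transition state of the 4-(methoxycarbonyl)phenyl member and S4 with a charge of 0.63 e at the transition state of the methyl member.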